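On seeing the two structures, `O=[CH:8][O-:2]` and `CC[CH:7]([Br:5])CC`, the forecaster thought of a backside substitution at a secondary carbon. As drawn, the anionic oxygen O2 must bond to C7, and C7 must give up Br5 as bromide: O2-C7 forms and C7-Br5 breaks. That much can be read off the drawing. Everything else in the forecast is estimation from the groups that are present.

The forecaster reasoned that the nucleophile should be a weak one, since its negative charge would be shared between the two oxygens of the carboxylate. The forecaster argued that the two ethyl groups flanking the reacting carbon would make the transition state more costly than at a primary carbon. Against this, the forecaster judged that bromide should leave readily, and that an anion in a polar aprotic continuum would keep a fair reactivity. From this balance a value for the barrier was guessed. As to the look of the saddle point, the forecaster thought that the replacement of the carbon-bromine bond by a carbon-oxygen bond should release energy. It reasoned that a weak nucleophile and a secondary centre would nonetheless keep the transition state from coming early, so that it should be central. Both partial bonds were expected to be appreciably stretched, and a length was guessed for each of them.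

The discussion of the calculation needs names for the two molecules: partner A is `O=[CH:8][O-:2]`, which bears O2 and C8, and partner B is `CC[CH:7]([Br:5])CC`, which bears Br5 and C7. Geometry comes before energy. The bond that is given up starts, in the optimised structure, as C7-Br5 at 2.03 Å at the reactant end of the path. At the saddle point the calculation places C7-Br5 at 2.63 Å at the transition state. On this length, the forecast of 2.45 Å for C7-Br5 is 0.18 Å shorter than the calculated value. The new bond is the other coordinate of the step, and the product end of the path gives its reference, with O2-C7 at 1.47 Å at the product end of the path. The optimised saddle point has O2-C7 at 2.35 Å at the transition state. The forecast of 2.05 Å for O2-C7 is 0.30 Å shorter than the calculated value. The three reacting atoms are also characterised by an angle O2-C7-Br5 of 156° at the transition state.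

Energies require a convention, stated once: unless something else is named, an energy here is an electronic energy at ωB97M-V/def2-TZVP on geometries from B3LYP-D3(BJ)/ma-def2-SVP (with p functions on hydrogen) in a conductor-like polarizable continuum model of acetonitrile, and a barrier is counted from the separated molecules; the geometries were optimised in that medium too. A first question is where the cost of reaching the saddle point lies, and here the electronic distortion energy of partner B at B3LYP-D3(BJ)/ma-def2-SVP (with p functions on hydrogen) in a conductor-like polarizable continuum model of acetonitrile, 16.5 kcal/mol, is larger than that of partner A, 0.1 kcal/mol. Set against this cost is an electronic interaction energy of -6.4 kcal/mol between the two distorted partners at the transition state at B3LYP-D3(BJ)/ma-def2-SVP (with p functions on hydrogen) in a conductor-like polarizable continuum model of acetonitrile. The dependence on the functional is documented on fixed geometries with four other treatments; two of them mark the range, beginning with a 10.1 kcal/mol barrier in electronic energy above the separated molecules at B3LYP-D3(BJ)/ma-def2-SVP (with p functions on hydrogen) in a conductor-like polarizable continuum model of acetonitrile. At the other end stands a 13.4 kcal/mol barrier in electronic energy above the separated molecules at ωB97X-D/def2-TZVP//B3LYP-D3(BJ)/ma-def2-SVP (with p functions on hydrogen) in a conductor-like polarizable continuum model of acetonitrile. The overall energy change of the step is a reaction energy in electronic energy between the separate, relaxed molecules of the two sides at ωB97M-V/def2-TZVP//B3LYP-D3(BJ)/ma-def2-SVP (with p functions on hydrogen) in a conductor-like polarizable continuum model of acetonitrile that comes to -22.5 kcal/mol. The reference treatment yields an 11.9 kcal/mol barrier in electronic energy above the separated molecules at ωB97M-V/def2-TZVP//B3LYP-D3(BJ)/ma-def2-SVP (with p functions on hydrogen) in a conductor-like polarizable continuum model of acetonitrile. Concerning that quantity, the blind forecast of 23.0 kcal/mol for the barrier in electronic energy above the separated molecules at ωB97M-V/def2-TZVP//B3LYP-D3(BJ)/ma-def2-SVP (with p functions on hydrogen) in a conductor-like polarizable continuum model of acetonitrile lies 11.1 kcal/mol over the calculated value.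

What remains is the position of the saddle point along the path, which lengths alone describe only indirectly. A definition is needed for this: by bond order is meant the Wiberg bond order in the IAO basis, by charge the IAO charge, at B3LYP-D3(BJ)/ma-def2-SVP (with p functions on hydrogen). The electronic analysis finds C7-Br5 with a bond order of 0.39 at the transition state and O2-C7 with a bond order of 0.18. Expressed as progress, C7-Br5 has made 57% of its change in bond order, while O2-C7 has made 21% of its change in bond order. The charges describe the same point of the path from another side. Bromine begins with a charge of -0.20 e on Br5 at the reactant end of the path and carries a charge of -0.69 e on Br5 at the transition state. For the oxygen the corresponding pair is a charge of -0.71 e on O2 at the reactant end of the path and a charge of -0.62 e on O2 at the transition state. Between the two molecules, partner A has given up 0.18 e of charge at the transition state. For the two bonds jointly, on average the two forming and breaking bonds stand at 39% of their change in bond order at the transition state. With regard to the place of the saddle point on the path, the blind forecast that the transition state would be central does not hold: this is an early transition state.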